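Notes on this pair, structures first. In the hydrogen member, `C=[CH:6]/[C:9](N)=[C:3](/C)[O:8]C`, C3 carries a methyl group and the methoxy oxygen O8, C9 carries an amino group, and C6 is the inner carbon of the vinyl group attached to C9. C3 and C9 share the double bond. The step as drawn is `C=[CH:6]/[C:9](N)=[C:3](/C)[O:8]C>>C=[CH:6][O:8]C.C[C:3]#[C:9]N`. Reading it: C6-O8 forms, C9-C6 breaks and C3-O8 breaks. The methoxy oxygen ends up on C6, and C3 and C9 leave as an alkyne that keeps the methyl and amino groups. At the transition state the reacting atoms form a ring of four atoms: O8, C3, C9 and C6.

The amino member, `C=[C:6](N)/[C:9](N)=[C:3](/C)[O:8]C`, differs in one spot: an amino group stands on C6 in place of the hydrogen. That group sits directly on a reacting atom, the carbon where one bond forms and another breaks. Its product, `C=C(N)OC`, carries amino and methoxy on the same carbon.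

The forecaster pictured O8 bridging C3 and C6, with positive character building on C6. It reasoned that in the hydrogen member only the remote amino group on C9 could stabilize that charge. The forecaster expected the nitrogen lone pair on C6 of the amino member to do that job directly. It judged that amino and methoxy on one carbon in the product would do no harm. It assumed that the extra amine would give the reactant no special stabilization. The forecaster expected the amino member to have the lower barrier, and it guessed a definite gap between the two.

Convention first: unless something else is named, an energy here is an electronic energy at ωB97M-V/def2-TZVP on geometries from B3LYP-D3(BJ)/def2-SVP in the gas phase, and a barrier is counted from the minimum at the reactant end of the path. On direction, the blind forecast that the amino member would have the lower barrier does not hold: the barrier in electronic energy above the minimum at the reactant end of the path at ωB97M-V/def2-TZVP//B3LYP-D3(BJ)/def2-SVP in the gas phase for the amino member, 95.1 kcal/mol, is higher than that for the hydrogen member, 94.0 kcal/mol. The blind forecast of 4.0 kcal/mol for the gap by which the amino member would lie below the other, both barriers taken in electronic energy above the minimum at the reactant end of the path at ωB97M-V/def2-TZVP//B3LYP-D3(BJ)/def2-SVP in the gas phase, came out 5.1 kcal/mol too large. Put side by side, the barrier in electronic energy above the minimum at the reactant end of the path at ωB97M-V/def2-TZVP//B3LYP-D3(BJ)/def2-SVP in the gas phase of the amino member lies 1.1 kcal/mol above that of the hydrogen member.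

Now the transition states. The bond orders are of Wiberg's kind, in the IAO basis, at B3LYP-D3(BJ)/def2-SVP. The group sits on C6. The bond to look at now is C9-C6, the one that breaks at that atom. C9-C6 at the transition state of the hydrogen member, 1.61 Å, is shorter than that bond at the transition state of the amino member, 1.65 Å. The other breaking bond is C3-O8. The hydrogen member shows C3-O8 measuring 1.99 Å at the transition state of the hydrogen member. The amino member shows C3-O8 measuring 1.96 Å at the transition state of the amino member. Then C6-O8, the forming bond, and how far each bond has come: the two members are about the same in the C6-O8 distance, the share of its change in bond order that C6-O8 has made, the share of its change in bond order that C9-C6 has made and the share of its change in bond order that C3-O8 has made, all at the transition state.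

Each member's own bonds come next. At the transition state of the hydrogen member, C6-O8 and C3-O8 are about equally far along, and at the transition state of the hydrogen member, C3-O8 is further along than C9-C6. At the transition state of the amino member, C6-O8 and C3-O8 are about equally far along, and C3-O8 is further along than C9-C6 at the transition state of the amino member. Along the path, the transition state is central in both members.

Now where the step ends. The reaction energy in electronic energy between the minima at the two ends of the path at ωB97M-V/def2-TZVP//B3LYP-D3(BJ)/def2-SVP in the gas phase for the amino member, 31.0 kcal/mol, is lower than that for the hydrogen member, 34.1 kcal/mol.

Two barriers remain to note down. The hydrogen member has a barrier of 89.7 kcal/mol in electronic energy above the minimum at the reactant end of the path at B3LYP-D3(BJ)/def2-SVP in the gas phase for the hydrogen member. The amino member has a barrier of 91.5 kcal/mol in electronic energy above the minimum at the reactant end of the path at B3LYP-D3(BJ)/def2-SVP in the gas phase for the amino member.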